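Student: In the azide group, is it the middle nitrogen whose charge changes most on the way to the transition state?

Tutor: Start from the drawing. `C=CC[N:4]=[N+:5]=[N-:8].CC[C:1](C)=[CH2:9]>>C=CC[N:4]1[N:5]=[N:8][CH2:9][C@:1]1(C)CC` Allyl azide meets an alkene whose double bond has a methylene end and a carbon that bears a methyl and an ethyl group. Two bonds form, N4-C1 and N8-C9, and they close a ring of five atoms in the product.

For the numbers at the start, where the path begins, the two partners lie side by side in one complex.

Atom by atom, the IAO charge, at B3LYP-D3(BJ)/def2-SVP, in e at the reactant end of the path, then at the transition state, then at the product end: N4 -0.30, -0.23, -0.11; N5 0.33, 0.17, -0.03; N8 -0.19, -0.18, -0.21; C1 0.04, 0.08, 0.11; C9 -0.33, -0.31, -0.17.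

As for your question, among the labelled atoms N5 has become more negative by 0.16 e on the way to the transition state, more than any other. N5 is the middle nitrogen of the azide group, drawn with a formal positive charge, with N4 on the allyl side and the terminal N8 on the other side. The larger part of the shift in charge on the labelled atoms takes place after the transition state.

Again reactant end, transition state, product end of the path: the Wiberg orders (IAO basis, at B3LYP-D3(BJ)/def2-SVP) of the bonds that change: N4-C1 0.00, 0.28, 0.94; N8-C9 0.00, 0.38, 1.00; N4-N5 1.53, 1.43, 1.18; C1-C9 1.91, 1.52, 0.98; N5-N8 2.31, 2.05, 1.78.

Over the bonds that form or break (N4-C1 and N8-C9), and not over those that only change their order, the synchronicity at the transition state comes to 0.88; at 1 all of them would have gone through the same share of their change in bond order. N8-C9 joins the terminal nitrogen of the azide group to the methylene end of the alkene, and in the mode that belongs to the single imaginary frequency of 359i cm-1 at the transition state, N8-C9 has the largest share of the stretching of the two forming bonds: 65%. At N5, the nitrogen you asked about, two of the changing bonds end: added up over the changing bonds that end at one atom, the Wiberg orders at the reactant end of the path, at the transition state and at the product end come to: N5 (N4-N5 and N5-N8): 3.84, 3.48, 2.96, at the transition state neither lowest nor highest by as much as 0.10.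

For the two new bonds of the ring, the calculation gives a 20.9 kcal/mol barrier in electronic energy above the separated molecules at ωB97M-V/def2-TZVP//B3LYP-D3(BJ)/def2-SVP in the gas phase.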